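`CC(=O)OC[CH2:5][C:9](=O)[N:2]=[N+:7]=[N-:8]>>CC(=O)OC[CH2:5][N:2]=[C:9]=O.[N:7]#[N:8]`

`O=[C:9]([N:2]=[N+:7]=[N-:8])[CH2:5]C1CC1>>[N:8]#[N:7].O=[C:9]=[N:2][CH2:5]C1CC1`

The two reactions drawn here belong to one class: read from left to right, each is a Curtius rearrangement.

In both the acetoxymethyl member and the cyclopropyl member the reacting atoms are the same: a methylene carbon, C5, is bonded to the carbonyl carbon C9, and C9 carries the azide chain of N2, N7 and N8, with N2 as the atom on C9. Each starting molecule is an acyl azide. The drawing has one new bond and two broken ones. C5-N2 forms, C5-C9 breaks and N2-N7 breaks. C9-N2 rises to a double bond. The one group that differs stands on C5. In the acetoxymethyl member it is a methylene carbon bonded to the oxygen of an acetate ester; in the cyclopropyl member it is a cyclopropyl ring, joined through one ring carbon. That ring is saturated and has three carbon atoms. C5 is an end of the bond that forms and of a bond that breaks, so the changed group sits directly on a reacting atom, and its own atoms take part in no drawn bond change. The products of each member are an isocyanate and dinitrogen. In the isocyanate N2 stands on C5, and C9 sits between N2 and the oxygen. Dinitrogen is made up of N7 and N8, drawn with a triple bond.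

The energies at both levels rest on the geometries optimised at B3LYP-D3(BJ)/def2-SVP; the kind of energy and the medium stay the same throughout: electronic energy, in the gas phase; both members' barriers are counted from the reactant at its lowest located minimum; no lower barrier is named where the two lie within 1.0 kcal/mol.

The acetoxymethyl member's barrier stands at 36.1 kcal/mol and the cyclopropyl member's at 34.8 kcal/mol at B3LYP/def2-SVP: the two lie 1.3 kcal/mol apart, and the cyclopropyl member has the lower barrier.

The barriers at B3LYP-D3(BJ)/def2-SVP are 36.1 kcal/mol for the acetoxymethyl member and 34.9 kcal/mol for the cyclopropyl member: the cyclopropyl member has the lower barrier, by 1.2 kcal/mol.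

Going from B3LYP/def2-SVP to B3LYP-D3(BJ)/def2-SVP, the barrier of the acetoxymethyl member moves by 0.0 kcal/mol, that of the cyclopropyl member by +0.1 kcal/mol; the cyclopropyl member's barrier less the acetoxymethyl member's makes a gap of -1.3 kcal/mol before the change and of -1.2 kcal/mol after, a move of 0.1 kcal/mol.

Across 238 counted pairs of 183 reactions in this class, a gap moves by 0.2 kcal/mol in the median where a barrier moves by 0.4 kcal/mol (sizes alone), and by 1.0 kcal/mol or less in eight pairs of ten; of the 111 pairs with a called gap at B3LYP/def2-SVP the order is the same at B3LYP-D3(BJ)/def2-SVP for 90, the other way round for none and too close to call for 21; this pair is one of those counted.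

If a further pair of this class is in question, take the gap at B3LYP/def2-SVP as the estimate of the gap at B3LYP-D3(BJ)/def2-SVP, usually to within 1.0 kcal/mol; a single barrier is another matter: its median move, 0.4 kcal/mol, is at least twice the gap's, 0.2 kcal/mol; these numbers leave aside how near either level comes to the truth.

Here the gap moves by 0.1 kcal/mol, which is within the allowance of 1.0 kcal/mol; the cyclopropyl member has the lower barrier at B3LYP/def2-SVP and at B3LYP-D3(BJ)/def2-SVP alike: the order holds.

How often such an estimate holds was counted on some computed cases of the class; for further cases it may hold less often.

The barriers are better taken from ωB97M-V/def2-TZVP, which on the same geometries gives 28.1 kcal/mol for the acetoxymethyl member and 26.9 kcal/mol for the cyclopropyl member.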